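In `CC(C)C[C@H:7]1[CH2:9][C@@H:4]2[CH:2]=[CH:6][C@H:11]1[CH:3]=[CH:10]2>>CC(C)C[CH:7]=[CH2:9].[cH:4]1[cH:2][cH:6][cH:11][cH:3][cH:10]1` the bonds that have to break are C4-C9 and C11-C7. The step drawn here, read from left to right, is a retro-Diels-Alder loss of an alkene from a bicyclooctadiene to an arene. The reactant `CC(C)C[C@H:7]1[CH2:9][C@H:4]2[CH:10]=[CH:3][C@@H:11]1[CH:6]=[CH:2]2` is a bicyclic hydrocarbon with eight ring carbons, and its bridgeheads C4 and C11 each carry one hydrogen. Three two-carbon bridges link them: the alkene bridge C2-C6, with C2 on C4 and C6 on C11; the alkene bridge C3-C10, with C10 on C4 and C3 on C11; and the saturated bridge C9-C7, with C9 on C4 and C7 on C11. C9 is a methylene carbon, while C7 carries one hydrogen and an isobutyl group. C4, C11 and C7 are drawn as stereocentres. The product side holds two separate molecules. One is benzene, `[cH:4]1[cH:2][cH:6][cH:11][cH:3][cH:10]1`, whose six-membered ring consists of C4, C2, C6, C11, C3 and C10. The other is the terminal alkene `[CH2:9]=[CH:7]CC(C)C`, with the isobutyl group on C7 and C9 as its methylene end. C7-C9 rises to a double bond. C4-C2, C4-C10, C6-C11 and C11-C3, single in the reactant, gain double-bond character. C2-C6 and C3-C10, double in the reactant, are ring bonds of benzene on the product side. Atoms that stand apart in the reactant remain unbonded in the products. A reaction energy is the difference between the separate, relaxed molecules of the two sides; the energies are electronic, in the gas phase; only the level of the energy changes: the geometries are those of B3LYP-D3(BJ)/def2-SVP. For this step the calculation gives a reaction energy of -16.3 kcal/mol at B3LYP/def2-SVP and of -6.7 kcal/mol at B3LYP-D3(BJ)/def2-SVP, a shift of +9.6 kcal/mol. In this class, with 149 steps counted, the median shift is +8.0 kcal/mol, with eight of ten between +7.2 kcal/mol and +9.4 kcal/mol; this step, one of those counted, lies over that span. With a further step of this class in hand, the class's rule gives its reaction energy at B3LYP-D3(BJ)/def2-SVP as the one at B3LYP/def2-SVP plus 8.0 kcal/mol, usually to within 1.4 kcal/mol, that span's farthest reach from its median; the margin is on the shift between the two levels alone, not on how accurate either level is. Applied to this step, the rule turns -16.3 kcal/mol into -8.3 kcal/mol (plus 8.0 kcal/mol); the calculation at B3LYP-D3(BJ)/def2-SVP has -6.7 kcal/mol, a gap of 1.6 kcal/mol, outside the margin.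

How often such an estimate holds was counted on some computed cases of the class; for further cases it may hold less often.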